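`C[C@:5]1([CH:7]=O)[CH:1]=[CH:3][CH:2]=[C:4]1c1ccc([N+](=O)[O-])cc1>>C[C:5]1=[C:4](c2ccc([N+](=O)[O-])cc2)[CH:2]=[CH:3][C@@H:1]1[CH:7]=O`

`C[C@@:5]1([CH:7]=O)[CH:1]=[CH:3][CH:2]=[C:4]1Cl>>C[C:5]1=[C:4](Cl)[CH:2]=[CH:3][C@H:1]1[CH:7]=O`

Each of the two reactions drawn here, read from left to right, is a [1,5]-sigmatropic shift of an acyl group around a cyclopentadiene ring.

The 4-nitrophenyl member and the chloro member differ at one position: C4 carries a 4-nitrophenyl group in the 4-nitrophenyl member and a chlorine atom in the chloro member. Every other atom of the two reactants is the same. Each reactant is a five-membered carbon ring with two ring double bonds and one ring carbon that carries two substituents, a methyl group and a formyl group. That ring carbon is C5, and the formyl carbon is C7. Going round the ring from C5, the atoms are C1, C3, C2 and C4, and C4 is bonded back to C5; C1 and C3 share one double bond, C2 and C4 the other. The same bonds change in both reactions. The C7-C1 bond forms and the C7-C5 bond breaks, which moves the formyl group from C5 to its ring neighbour C1. In the ring, C5-C4 rises to a double bond, as does C3-C2, while C1-C3 drops to a single bond, as does C2-C4. The changed group stands on C4, directly bonded to C5, the atom whose bond to C7 breaks, and two bonds by way of C5 from C1, where the new bond to C7 forms. Each product is a cyclopentadiene in which C1 carries a hydrogen and the formyl group, C5 the methyl group, and C4 the group that distinguishes the member.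

The energies at both levels rest on the geometries optimised at B3LYP-D3(BJ)/def2-SVP; electronic energy and the gas phase apply to every barrier here; the two barriers have the same kind of zero: the reactant at its lowest located minimum; no lower barrier is named where the two lie within 1.0 kcal/mol.

The 4-nitrophenyl member's barrier stands at 15.3 kcal/mol and the chloro member's at 14.0 kcal/mol at B3LYP-D3(BJ)/def2-SVP, a gap of 1.3 kcal/mol with the chloro member as the lower.

At B3LYP-D3(BJ)/def2-TZVP the calculation gives 14.9 kcal/mol for the 4-nitrophenyl member and 13.8 kcal/mol for the chloro member: the two lie 1.1 kcal/mol apart, and the chloro member has the lower barrier.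

From B3LYP-D3(BJ)/def2-SVP to B3LYP-D3(BJ)/def2-TZVP the 4-nitrophenyl member's barrier moves by -0.4 kcal/mol and the chloro member's by -0.2 kcal/mol; the chloro member's barrier less the 4-nitrophenyl member's makes a gap of -1.3 kcal/mol before the change and of -1.1 kcal/mol after, a move of 0.2 kcal/mol.

Over 155 counted pairs, made of 129 reactions of this class, the median size of a barrier's move is 0.4 kcal/mol, that of a gap's move 0.2 kcal/mol; 0.5 kcal/mol or less is the move of eight gaps in ten; 65 of the pairs have a gap that is called at B3LYP-D3(BJ)/def2-SVP: at B3LYP-D3(BJ)/def2-TZVP the order is kept in 61 of these, turned round in none and too close to call in 4; this pair is among those counted.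

Turning to a further pair of the class, what the gap is at B3LYP-D3(BJ)/def2-SVP serves as the estimate at B3LYP-D3(BJ)/def2-TZVP, and eight of ten stay within 0.5 kcal/mol of that; a barrier by itself moves by 0.4 kcal/mol in the median, at least twice as far as a gap (0.2 kcal/mol); none of these numbers says how accurate either level is.

Here the gap moves by 0.2 kcal/mol, which is within the allowance of 0.5 kcal/mol; and the order stands: the lower barrier is the chloro member's at B3LYP-D3(BJ)/def2-SVP and at B3LYP-D3(BJ)/def2-TZVP.

How often such an estimate holds was counted on some computed cases of the class; for further cases it may hold less often.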